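Trust nothing here that the structures do not show. Begin at the reactant end of the path, where every bond stands as drawn in this step: `CCOC(=O)[C:2]1=[C:1](OC)[C@@H:3]2CC[C@H:8]1[C:9]2=[O:6]>>CCOC(=O)[C:2]1=[CH:8]CC[CH:3]=[C:1]1OC.[C-:9]#[O+:6]`. In `CCOC(=O)[C:2]1=[C:1](OC)[C@@H:3]2CC[C@H:8]1[C:9]2=[O:6]`, three bridges join C3 and C8. One is the pair C1 and C2, which share a double bond; C1 carries the methoxy group and C2 the ethyl ester group. The second is a chain of two methylene carbons. The third is C9 alone, the carbonyl carbon, double-bonded to O6. Count the rings: C3, C1, C2, C8 and the two methylene carbons make a six-membered ring, and C9 closes a five-membered ring with either of the other two bridges. On the right of the arrow stand `CCOC(=O)[C:2]1=[CH:8]CC[CH:3]=[C:1]1OC` and `[C-:9]#[O+:6]`. The six-membered ring stays there, and C9 leaves with O6. Two bonds break, C3-C9 and C8-C9. As drawn, C3-C1 rises to a double bond, C2-C8 rises to a double bond, C9-O6 rises to a triple bond, and C1-C2 drops to a single bond. The step drawn here, read from left to right, is a cheletropic loss of carbon monoxide from a cyclic ketone to a diene.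

Two terms need pinning down ahead of any number. Here, what follows is electronic energy at B3LYP-D3(BJ)/def2-SVP in the gas phase, with each barrier counted from the minimum at the reactant end of the path, wherever nothing else is named. Likewise, bond orders are Wiberg bond orders in the IAO basis and charges are IAO charges.

Take C3-C9 and C8-C9 at a point on the climb: how long are they, and what does that geometry cost? 26% into the stretch of the path in which the bonds change, the electronic energy at B3LYP-D3(BJ)/def2-SVP in the gas phase stands at 23.5 kcal/mol above the minimum at the reactant end of the path; C3-C9 is 2.00 Å long (bond order 0.59), C8-C9 is 1.66 Å long (0.84). Where does the transition state lie along the breaking of C3-C9 and C8-C9? The transition state comes at 53% of the stretch of the path in which the bonds change. Judged by how far the bond changes have come at the transition state, 59% on average (under 40% early, over 60% late), the transition state is central; the per cent of the stretch says where it lies on the way, which is another measure. How high must the atoms around C9 climb to reach it? The calculation finds a barrier of 35.6 kcal/mol at B3LYP-D3(BJ)/def2-SVP in the gas phase, in electronic energy, above the minimum at the reactant end of the path. Set beside it stands a barrier of 38.7 kcal/mol at ωB97M-V/def2-TZVP//B3LYP-D3(BJ)/def2-SVP in the gas phase, in electronic energy, above the minimum at the reactant end of the path.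

What remains of C3-C9 and C8-C9 beyond the transition state? 97% into the stretch of the path in which the bonds change, the electronic energy at B3LYP-D3(BJ)/def2-SVP in the gas phase stands at 21.3 kcal/mol above the minimum at the reactant end of the path; C3-C9 is 2.70 Å long (bond order 0.05), C8-C9 is 2.56 Å long (0.06). The path goes on beyond the point at 97% of that stretch: the energy there is still 13.0 kcal/mol above the minimum at the product end of the path. The step as drawn comes with an 8.3 kcal/mol reaction energy at B3LYP-D3(BJ)/def2-SVP in the gas phase, in electronic energy, between the minima at the two ends of the path.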